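Which bonds change in the step `C/[N+:4]([CH2-:1])=[CH:6]/C#N.CO/[CH:3]=[CH:9]/C>>CO[C@@H:3]1[CH2:1][N:4](C)[C@H:6](C#N)[C@H:9]1C`, and what barrier does the calculation give for it? In `[CH2-:1]/[N+:4](C)=[CH:6]\C#N` the reacting atoms are C1, N4 and C6. N4 carries a methyl group and a formal positive charge. C1 is a methylene end with a formal negative charge, bonded to N4. C6 bears one hydrogen and the cyano group, and a double bond joins it to N4. In `C/[CH:9]=[CH:3]/OC` the reacting atoms are C3 and C9, the two carbons of the double bond. C3 bears one hydrogen and the methoxy group, bonded through its oxygen. C9 bears one hydrogen and a methyl group. As drawn, the methoxy and methyl groups stand trans across that double bond. As drawn, from left to right, this step is a 1,3-dipolar cycloaddition of an azomethine ylide to an alkene.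

The two ends of the chain C1, N4, C6 are the atoms that meet the alkene carbons. The methylene end C1 pairs with the methoxy-bearing C3, and the new bond C1-C3 forms. The cyano-bearing C6 pairs with the methyl-bearing C9, and the new bond C6-C9 forms. Between the two alkene carbons, C9-C3 drops to a single bond. The double bond at N4 is absent from the drawn product, and both formal charges are absent with it. The product `CO[C@@H:3]1[CH2:1][N:4](C)[C@H:6](C#N)[C@H:9]1C` holds a new five-membered ring of C3, C1, N4, C6 and C9. N4 is now a neutral ring nitrogen with three single bonds and its methyl group. C3, C6 and C9 are drawn as stereocentres, each with one hydrogen and its original group.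

The geometries come from B3LYP-D3(BJ)/def2-SVP; the barriers, electronic energies in the gas phase, count from the separated molecules. The path computed for this step runs through the endo saddle point. Endo and exo go by the alkene's methyl group here, and not by its ether group. This step's barrier reads 15.0 kcal/mol at B3LYP/def2-SVP and 4.7 kcal/mol at B3LYP-D3(BJ)/def2-SVP, a move by -10.3 kcal/mol. The class's own record, 61 steps computed alike: a median move of -9.1 kcal/mol, eight of ten from -10.1 kcal/mol to -7.9 kcal/mol: this step lies under the lower end of that span. A next step of this class computed alike: its barrier at B3LYP/def2-SVP plus the class's median, give or take 1.2 kcal/mol, is what to expect at B3LYP-D3(BJ)/def2-SVP: it held in eight of ten or more of these steps. This step's own sum, 5.9 kcal/mol, misses its barrier at B3LYP-D3(BJ)/def2-SVP by 1.2 kcal/mol: within the allowance; that allowance is the span's longer side: a step can lie beyond the nearer end of the span and within the allowance; taken as it is, the barrier at B3LYP/def2-SVP misses that at B3LYP-D3(BJ)/def2-SVP by 10.3 kcal/mol; this step is one of the 61 steps counted.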